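`Cc1ccc(C2=Nc3c(N)ncnc3N[C@H](c3s[c:2]([Br:4])nc3Cl)C2)cc1.[Cu:1]<-1([O:3]C)<-[n]2ccccc2-c2[n]1cccc2`

My organic partner is a thiazole, and I find Br4 on its C2, the ring carbon between sulfur and nitrogen. A chlorine sits on the ring carbon next to that nitrogen. The last ring carbon carries a diazepine ring fused to an aminopyrimidine, and a tolyl group hangs on the diazepine. I write out the whole step now: `Cc1ccc(C2=Nc3c(N)ncnc3N[C@H](c3s[c:2]([Br:4])nc3Cl)C2)cc1.[Cu:1]<-1([O:3]C)<-[n]2ccccc2-c2[n]1cccc2>>[Cu:1]<-1(<-[n]2c(-c3cccc[n]31)cccc2)([Br:4])([O:3]C)[c:2]1nc(Cl)c(s1)[C@@H]1CC(c2ccc(C)cc2)=Nc2c(N)ncnc2N1`.

The change drawn is an oxidative addition of an aryl halide to a neutral copper complex. Now I read the metal. At the start Cu1 holds bipyridine and methoxide. Both bipyridine nitrogens lend electrons to Cu1, and O3 carries a methyl group. OrbMol v2 (a neural network potential) supplied both geometries and energies. Then I look for the atoms that move. As the drawing has it, Cu1-C2 and Cu1-Br4 form while C2-Br4 breaks. The chlorine, the fused rings and the tolyl group sit outside this change, and I set them aside. In the end drawing Cu1 carries C2, Br4, O3 and the bipyridine together.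

The drawing leaves me some questions. Which spin state do I take? All three points were computed as singlets. How do the partners lie at the start? At the start the two drawn molecules lie together as one complex. At the start the aryl halide lies beside the complex and is not bound to Cu1, so the barrier holds its whole approach.

How far does C2-Br4 stretch along the path? Before the step C2-Br4 is 1.87 Å, at the saddle point 2.12 Å, after the step 2.94 Å. How does Cu1 stand towards the two atoms it takes? Cu1-C2 passes from 2.02 Å at the transition state to 1.87 Å after the step. Cu1-Br4 runs from 2.39 Å at the saddle point to 2.30 Å after the step. How wide does the triangle of C2, Cu1 and Br4 open? At the saddle point the angle C2-Cu1-Br4 is 57°, after the step 89°. Does the methoxide move as well? The angle O3-Cu1-C2 passes from 96° in the transition structure to 85° after the step. OrbMol v2 aims to copy ωB97M-V/def2-TZVPD, and a small network taught at that level on similar steps corrected the electronic energies. I check O3 once again. At the transition state Cu1-O3 is 1.90 Å, after the step 1.84 Å.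

Now the cost. What does the climb take? The scale is gas-phase electronic energy, from the starting minimum. The path passes over a saddle point 17.7 kcal/mol above the start. Only one starting conformer and arrangement of the partners was followed. Where does it finish? The end lies 4.1 kcal/mol above the start. From the end, I read a return barrier of 13.6 kcal/mol. Only this one step of the cycle was calculated. One nitrogen of the chelating ligand is held only loosely by copper once this step has ended.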